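I start with what is drawn. The reactant is `[H]/N=[CH:1]\[N+:4]([O-:3])=[C:8]=C`. C1 is a carbon with one hydrogen. It is double-bonded to an imine nitrogen that carries a hydrogen of its own, and it is single-bonded to N4. N4 bears a formal positive charge. It holds three partners: C1, the oxygen O3 with its formal negative charge, and the carbon C8. C8 is double-bonded to N4 on one side and to a terminal methylene carbon on the other, a cumulated chain.

Now the product, `[H]/N=[CH:1]\[O:3][N:4]=[C:8]=C`. The imine end is still there. C1 now hangs on O3. O3 sits between C1 and N4. The formal charges are gone. The cumulated chain from N4 through C8 to the methylene end is drawn as it was.

I list the changes. C1-O3 forms. C1-N4 breaks. The imidoyl carbon moves from the nitrogen to the neighbouring oxygen. The three reacting atoms are C1, O3 and N4. O3 and N4 stay bonded throughout, so at the transition state these atoms make a ring of three.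

Here are my questions. How high is the climb? Where on the path does the transition state lie? How long are C1-O3 and C1-N4 there? Does the shift go through in one stage, or does something rest on the way? Where does the energy end up at the product end?

I need conventions in place. For the energies, barriers are counted from the minimum at the reactant end of the path; unless something else is named they are given in electronic energy, in the gas phase, at B3LYP-D3(BJ)/def2-SVP. For the bonding, the bond orders are of Wiberg's kind, in the IAO basis.

I begin with the shape of the path. In the calculation, the path runs in one stage. That settles the resting question. I move on.

Next I go to the top. There I look at C1 and its two contacts, the one to O3 and the one to N4. The calculation finds that at 28% of the stretch of the path in which the bonds change the electronic energy at B3LYP-D3(BJ)/def2-SVP in the gas phase is 28.7 kcal/mol above the minimum at the reactant end of the path, with C1-O3 at 1.77 Å (bond order 0.42), C1-N4 at 1.66 Å (0.54). This point is the top itself: the transition state comes at 28% of the stretch of the path in which the bonds change. As for its character, judged by how far the bond changes have come, the transition state is early. How do the two bonds at C1 compare at this spot? By the computed bond orders, C1-N4 and C1-O3 are about equally far along at the transition state.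

I commit to the height now. The path's own top corresponds to a barrier of 28.7 kcal/mol in electronic energy above the minimum at the reactant end of the path at B3LYP-D3(BJ)/def2-SVP in the gas phase. A second energy on the same geometries yields a barrier of 29.0 kcal/mol in electronic energy above the minimum at the reactant end of the path at ωB97M-V/def2-TZVP//B3LYP-D3(BJ)/def2-SVP in the gas phase.

What remains is the product end. I keep my eye on the same two distances from C1, and on the energy relative to where I started. Near the end of the stretch, at 99% of the stretch of the path in which the bonds change the electronic energy at B3LYP-D3(BJ)/def2-SVP in the gas phase is 12.9 kcal/mol below the minimum at the reactant end of the path, with C1-O3 at 1.40 Å (bond order 0.92), C1-N4 at 2.19 Å (0.02).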